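I start with the drawing: `Fc1cccc([C:8]#[CH:2])c1.C[BH:5]C>>C[B:5](C)/[CH:2]=[CH:8]/c1cccc(F)c1`. The left partner is a terminal alkyne. C2 is the end carbon and carries one hydrogen. C8 is its neighbour and is bonded to the aromatic ring. That ring has a fluorine meta to the ring carbon that holds C8. The other partner is a borane: B5 carries two methyl groups and H5. On the right, B5 sits on C2 and the former H5 sits on C8. C2 keeps its hydrogen. The ring stays on C8, and the two methyl groups stay on B5. The fluorine stays where it was. So I can list the changes. C2-B5 forms. C8-H5 forms. B5-H5 breaks. That makes two bonds that form and one that breaks. C2-C8 is drawn triple on the left and double on the right.

The step drawn here, read from left to right, is a hydroboration of an alkyne by a free monomeric borane, boron and hydrogen adding to one side over four centres.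

Three things are open to me: where the transition state lies, how high it stands, and how far the changing bonds have come there. I need the terms for the numbers now. What follows is electronic energy at B3LYP-D3(BJ)/def2-SVP in the gas phase, with each barrier counted from the complex of the two partners, wherever nothing else is named. The bond orders are of Wiberg's kind, in the IAO basis.

I walk the path from the reactant end, with my eye on C2, B5 and H5. 2% into the stretch of the path in which the bonds change, the electronic energy at B3LYP-D3(BJ)/def2-SVP in the gas phase stands at 3.6 kcal/mol above the complex of the two partners; C2-B5 is 2.30 Å long (bond order 0.18), C8-H5 is 2.50 Å long (0.00), B5-H5 is 1.21 Å long (0.94).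

With C2 and B5 in view, where does the transition state lie? The transition state lies at 27% of the stretch of the path in which the bonds change.

How high is the transition state that holds C2, C8, B5 and H5? The calculation gives a barrier of 6.3 kcal/mol at B3LYP-D3(BJ)/def2-SVP in the gas phase, in electronic energy, above the complex of the two partners, and beside it a barrier of 6.8 kcal/mol at ωB97M-V/def2-TZVP//B3LYP-D3(BJ)/def2-SVP in the gas phase, in electronic energy, above the complex of the two partners.

How far have C2-B5, C8-H5 and B5-H5 come at the transition state? At the transition state the three forming and breaking bonds stand, on average, at 23% of their change in bond order; under 40% counts as early and over 60% as late, so it is early; the per cent of the stretch measures something else, the place on the way.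

C2-B5 is the bond I set beside the other two. At the transition state, C2-B5 is further along than C8-H5, and at the transition state, C2-B5 is further along than B5-H5. Along the path the bonds change in one stage.

I read C2-B5, C8-H5 and B5-H5 at that saddle point. 27% into the stretch of the path in which the bonds change, the electronic energy at B3LYP-D3(BJ)/def2-SVP in the gas phase stands at 6.3 kcal/mol above the complex of the two partners; C2-B5 is 1.81 Å long (bond order 0.50), C8-H5 is 1.96 Å long (0.08), B5-H5 is 1.23 Å long (0.81).

From the point at 27% of that stretch the energy has 57.4 kcal/mol yet to fall to the minimum at the product end of the path. The step has a -51.1 kcal/mol reaction energy at B3LYP-D3(BJ)/def2-SVP in the gas phase, in electronic energy, between the minima at the two ends of the path.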